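Note to self: one saddle point, several barriers, keep them apart. Start with the drawing: `C[C:7]#[C:6][CH2:4][N@@+:8](C)(c1cccc(Cl)c1)[O-:3]>>C[C:7](=[C:6]=[CH2:4])[O:3][N:8](C)c1cccc(Cl)c1`. N8 carries a formal plus charge and four groups: O3 with its formal minus, a methyl group, a meta-chlorophenyl ring and the methylene carbon C4. C4 is bonded to the alkyne carbon C6, and the other alkyne carbon, C7, bears a methyl group.

On the right the formal charges are gone. O3 is bonded to both N8 and C7, and C4 is a terminal methylene group. C7-O3 forms and C4-N8 breaks. C6-C4 gains double-bond character. C7-C6 is drawn triple on the left and double on the right, and C6 ends up as the middle carbon of the allene, between C4 and C7. As drawn, from left to right, this step is a [2,3] shift of propargylamine N-oxides to O-allenyl hydroxylamines.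

What is open? How high is the saddle point that connects these two structures? From which minimum is that height counted? What happens to the number when the same geometries go to other levels? And where does the step end in energy?

Conventions for everything below: energies are given in electronic energy at ωB97M-V/def2-TZVP//B3LYP-D3(BJ)/def2-SVP in the gas phase and a barrier is counted from the reactant at its lowest located minimum, unless something else is named. The calculation gives this step a 19.7 kcal/mol barrier in electronic energy above the reactant at its lowest located minimum at ωB97M-V/def2-TZVP//B3LYP-D3(BJ)/def2-SVP in the gas phase.

Now the starting point of the count. One molecule goes in, so there are no separated partners to count from. The path does have a minimum of its own at the reactant end, and that is a separate zero. The same saddle point carries an 18.0 kcal/mol barrier in electronic energy above the minimum at the reactant end of the path at ωB97M-V/def2-TZVP//B3LYP-D3(BJ)/def2-SVP in the gas phase.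

Next question: how does the height read across levels on unchanged structures? Keeping the structures of the saddle point and of the minima on both sides as B3LYP-D3(BJ)/def2-SVP gave them, the barrier in electronic energy above the reactant at its lowest located minimum in the gas phase is 11.6 kcal/mol at B3LYP-D3(BJ)/def2-SVP, 12.4 kcal/mol at B3LYP/6-31G(d), 20.4 kcal/mol at M06-2X/6-31G(d), 14.3 kcal/mol at PBE0-D3(BJ)/def2-SVP and 19.7 kcal/mol at ωB97M-V/def2-TZVP.

Each of these can also be set against the level that produced the geometries. Take the shifts one at a time. For the first pair, going from B3LYP-D3(BJ)/def2-SVP to B3LYP/6-31G(d)//B3LYP-D3(BJ)/def2-SVP, in electronic energy in the gas phase, moves the barrier, counted from the reactant at its lowest located minimum, by 0.8 kcal/mol: the two values count as about the same. In the second comparison, going from B3LYP-D3(BJ)/def2-SVP to M06-2X/6-31G(d)//B3LYP-D3(BJ)/def2-SVP, in electronic energy in the gas phase, raises the barrier, counted from the reactant at its lowest located minimum, by 8.8 kcal/mol. For the third, going from B3LYP-D3(BJ)/def2-SVP to PBE0-D3(BJ)/def2-SVP//B3LYP-D3(BJ)/def2-SVP, in electronic energy in the gas phase, raises the barrier, counted from the reactant at its lowest located minimum, by 2.7 kcal/mol.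

Last, the far end of the path, the allene with O3 on C7. The path has a reaction energy of -25.2 kcal/mol in electronic energy between the minima at the two ends of the path at B3LYP-D3(BJ)/def2-SVP in the gas phase. The step has a reaction energy of -18.5 kcal/mol in electronic energy between the minima at the two ends of the path at ωB97M-V/def2-TZVP//B3LYP-D3(BJ)/def2-SVP in the gas phase.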